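Begin at the reactant end of the path, before any bond has started to change. You have two molecules in front of you, and the step as drawn is `C/[N+:2]([CH2-:6])=[CH:5]\C#N.C1CC1[CH:3]=[CH2:9]>>C[N:2]1[CH2:6][CH2:9][C@H:3](C2CC2)[C@@H:5]1C#N`. As drawn, from left to right, this step is a 1,3-dipolar cycloaddition of an azomethine ylide to an alkene.

Take the ylide, `C/[N+:2]([CH2-:6])=[CH:5]\C#N`. Which atoms carry the action? Look at the chain of three: C6, N2 and C5. C6 is a methylene end with a formal negative charge, and it is bonded to N2. N2 has the formal positive charge and a methyl group, and it is drawn with a double bond to C5. C5 holds one hydrogen and the cyano group. So this chain has a carbon at each end, and those two carbons are the ones that take up new bonds.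

Now the alkene, `C1CC1[CH:3]=[CH2:9]`. What does it bring? A double bond between C3 and C9. C9 is a terminal methylene with no substituent. C3 holds one hydrogen and the cyclopropyl group, a three-membered ring joined to C3 through one of its carbons.

Which bonds form? There are two. C5-C3 forms, and it joins the carbon with the cyano group to the carbon with the cyclopropyl group. C6-C9 forms, and it joins the two methylene carbons. In the same step, C3-C9 drops to a single bond, and so does N2-C5.

What do you get? Read the product, `C[N:2]1[CH2:6][CH2:9][C@H:3](C2CC2)[C@@H:5]1C#N`. Walk around its ring: N2, C6, C9, C3, C5 and back to N2. That makes a five-membered ring with one nitrogen, a pyrrolidine, and it has no formal charges. N2 keeps its methyl group. C5, next to N2, keeps the cyano group. C3, next to C5, keeps the cyclopropyl group, and that three-membered ring comes through intact. C6 and C9 are the two methylene positions of the new ring. The product is drawn with a defined configuration at C3 and at C5.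

So what stands at each new bond? At C5-C3, each carbon has a group on it, cyano on one side and cyclopropyl on the other. At C6-C9, each carbon has hydrogens alone. The transition state of this step has the endo shape.

How far a bond has come means the share that it has made of its change in Wiberg bond order between the path's two ends; energies are electronic, at B3LYP-D3(BJ)/def2-SVP, in the gas phase, counted from the complex of the two partners. 7.7 kcal/mol is the barrier, -43.8 kcal/mol the reaction energy. The saddle point in numbers: C5-C3 2.53 Å (bond order 0.23) and C6-C9 2.29 Å (bond order 0.33). There the two forming bonds have come 29% of their way on the mean; in its class, 258 steps computed alike, the median is 27% and eight of ten lie between 20% and 30%: this step lies at the upper edge of that span, within a point of its end. Cut in two at their median reaction energy, -43.0 kcal/mol, these steps stand so: the more downhill half has its saddle points at a median of 26%, the other half at 27%: within a point of each other: in this class the two halves do not part; this step is of the more downhill half. Beside two other classes computed alike, from the most downhill on, each with its median reaction energy and the median of how far the bonds have come at its saddle points: this step's class, 258 steps: -43.0 kcal/mol, 27%; a Claisen-type [3,3]-sigmatropic rearrangement of an allyl vinyl or allyl aryl ether, sulfide or amine, 2,117 steps: -16.3 kcal/mol, 44%; an azide-tetrazole ring closure, 382 steps: +0.9 kcal/mol, 36%. A next step of this step's class has 7 points to allow for around the class's median: eight of ten or more of its steps keep within that. For steps of this kind the more reliable ωB97M-V/def2-TZVP puts the reaction energy about 9 kcal/mol lower than B3LYP-D3(BJ)/def2-SVP does, which would make it about -53 kcal/mol for this step. At ωB97M-V/def2-TZVP the median reaction energy for this step's class would be about -52 kcal/mol in place of -43.0 kcal/mol. At ωB97M-V/def2-TZVP the median reaction energy for the azide-tetrazole ring closure would be about -5 kcal/mol in place of +0.9 kcal/mol, so over half of the steps counted for it are downhill, not uphill.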